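What is the barrier of this step, and which numbers can be quoted for it?

The step as drawn is `C[C:5]1=[CH:3]C[CH:9]=[CH:6]1.O=[N+]([O-])[C:2]#[C:1]C(F)(F)F>>C[C:5]1=[CH:6][C@H:9]2C[C@@H:3]1[C:2]([N+](=O)[O-])=[C:1]2C(F)(F)F`. In the five-membered ring of `C[C:5]1=[CH:3]C[CH:9]=[CH:6]1` the methyl group sits on C5, and C3 and C9 are the two carbons that flank the methylene group. In `O=[N+]([O-])[C:2]#[C:1]C(F)(F)F` the nitro group sits on C2 and the trifluoromethyl group on C1, at the two ends of the triple bond. As drawn, from left to right, this step is a Diels-Alder reaction with an alkyne as the dienophile. The new bonds C3-C2 and C9-C1 form. C3-C5 and C6-C9 each drop to a single bond, C5-C6 rises to a double bond, and the triple bond C2-C1 drops to a double bond.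

The forecaster reasoned that the nitro and trifluoromethyl groups would withdraw density from the triple bond and make it very reactive toward the ring. It reasoned that the methyl group on C5 would donate modestly and shrink the orbital gap further. The forecaster concluded that the barrier should be low. The forecaster reasoned that trading two pi bonds for two sigma bonds should make the reaction energy strongly negative. It expected the double bonds kept in the bicyclic product to claw back some of that gain.

The barrier comes next. Energies are given in electronic energy at ωB97M-V/def2-TZVP//B3LYP-D3(BJ)/def2-SVP in the gas phase and a barrier is counted from the separated molecules, unless something else is named. The calculation gives a 2.2 kcal/mol barrier in electronic energy above the separated molecules at ωB97M-V/def2-TZVP//B3LYP-D3(BJ)/def2-SVP in the gas phase. The blind forecast of 10.0 kcal/mol for the barrier in electronic energy above the separated molecules at ωB97M-V/def2-TZVP//B3LYP-D3(BJ)/def2-SVP in the gas phase turned out 7.8 kcal/mol too high.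

The kinds of energy can now be taken in turn. The first correction brings a 3.3 kcal/mol barrier in electronic energy with zero-point energy above the separated molecules at ωB97M-V/def2-TZVP//B3LYP-D3(BJ)/def2-SVP in the gas phase. Next comes a 3.0 kcal/mol barrier in enthalpy above the separated molecules at ωB97M-V/def2-TZVP//B3LYP-D3(BJ)/def2-SVP in the gas phase. The free energy of activation is the difference in free energy between the transition state and its starting point, the quantity that governs the rate of the step. For this quantity the computed value is a 16.3 kcal/mol barrier in free energy (harmonic, 1 atm) above the separated molecules at ωB97M-V/def2-TZVP//B3LYP-D3(BJ)/def2-SVP in the gas phase. The treatment of the low modes brings a 17.1 kcal/mol barrier in free energy (low modes after Grimme, 1 atm) above the separated molecules at ωB97M-V/def2-TZVP//B3LYP-D3(BJ)/def2-SVP in the gas phase. The standard state, in turn, brings a 14.4 kcal/mol barrier in free energy (harmonic, 1 M) above the separated molecules at ωB97M-V/def2-TZVP//B3LYP-D3(BJ)/def2-SVP in the gas phase. With both treatments in place, the step shows a 15.3 kcal/mol barrier in free energy (low modes after Grimme, 1 M) above the separated molecules at ωB97M-V/def2-TZVP//B3LYP-D3(BJ)/def2-SVP in the gas phase.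

Where does the count start? The two partners also form a complex at the reactant end of the path, a starting point of its own. From there the calculation has a 9.6 kcal/mol barrier in electronic energy above the complex of the two partners at ωB97M-V/def2-TZVP//B3LYP-D3(BJ)/def2-SVP in the gas phase. The same zero yields an 11.0 kcal/mol barrier in free energy (harmonic, 1 M) above the complex of the two partners at ωB97M-V/def2-TZVP//B3LYP-D3(BJ)/def2-SVP in the gas phase.

Where does the step lead? The path ends with a reaction energy of -53.3 kcal/mol in electronic energy between the minima at the two ends of the path at ωB97M-V/def2-TZVP//B3LYP-D3(BJ)/def2-SVP in the gas phase. The geometry method yields a reaction energy of -49.6 kcal/mol in electronic energy between the minima at the two ends of the path at B3LYP-D3(BJ)/def2-SVP in the gas phase. The calculation also has a reaction energy of -60.8 kcal/mol in electronic energy between the separate, relaxed molecules of the two sides at ωB97M-V/def2-TZVP//B3LYP-D3(BJ)/def2-SVP in the gas phase. The blind forecast of -40.0 kcal/mol for the reaction energy in electronic energy between the separate, relaxed molecules of the two sides at ωB97M-V/def2-TZVP//B3LYP-D3(BJ)/def2-SVP in the gas phase turned out 20.8 kcal/mol too high.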